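`Cc1n[nH]c(C)c1S(=O)(=O)[NH:1][C@@H:3]1[CH2:5][CH2:2][C@@H:6]([O:4]c2cnccn2)[CH2:8][CH2:7]1`

You asked what it costs this ring to move, and the answer starts with its neighbours: N1 on C3 carries a sulfonyl group leading out to a dimethylpyrazole, and O4 on C6 leads out to a pyrazine. Here is the drawing: `Cc1n[nH]c(C)c1S(=O)(=O)[NH:1][C@@H:3]1[CH2:5][CH2:2][C@@H:6]([O:4]c2cnccn2)[CH2:8][CH2:7]1`

The moving part is the ring C3-C7-C8-C6-C2-C5, with C3 and C6 facing each other across it. No bond forms or breaks: this is a cyclohexane ring moving out of its chair. The ring carbons C7, C8, C2 and C5 are plain methylene groups, and all the substitution sits on C3 and C6. Both geometries and energies come from the neural network potential OrbMol v2.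

The forecaster noticed that the ring carried only its pair of substituents on opposite carbons, both starting equatorial, and judged the chair almost free of strain, so the motion ought to resemble that of the parent ring. N1 and O4 looked small at the ring carbons, with the large sulfonyl pyrazole and the pyrazine one bond further out, and in the twist-boat both groups seemed able to take pseudo-equatorial positions without a severe new clash, though the forecaster was mistaken about those positions: trans groups on opposite carbons of a twist-boat are either both isoclinal, or one pseudo-equatorial and the other pseudo-axial. The forecaster allowed that the electronegative atoms could alter the torsional strain a little, and that the barrier would creep up if the eclipsed stretch of the crossing included a substituted carbon. Because the groups were trans, the forecaster ruled out a hydrogen bond across the ring from the sulfonamide hydrogen to O4 or to the pyrazine nitrogen. Any attraction between the aromatic ends seemed minor and present in both forms, and the sulfonamide and aryl ether were pictured rotating a little to stay relaxed. The forecaster therefore settled on a barrier a little above the parent's and an end point in line with the parent's twist-boat.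

Now the calculation. The chair is the one in which N1 on C3 is equatorial and O4 on C6 is equatorial. The ring sets out as a chair and ends as a twist-boat. At the transition state the total pucker of the ring comes to 0.58 Å; it is 0.57 Å in the chair and 0.77 Å in the twist-boat. The zero is the starting minimum, with gas-phase electronic energy. The crossing costs a 10.7 kcal/mol barrier. The path started from a single initial conformer. The second minimum sits 4.3 kcal/mol above the first, and from there the ring faces a barrier of 6.4 kcal/mol for the way back. The potential imitates ωB97M-V/def2-TZVPD. The guess of 10.8 kcal/mol for the barrier was 0.1 kcal/mol too high. The guess of 5.7 kcal/mol for the end minus the start ended up 1.4 kcal/mol too high. The step ends before the opposite chair, which was not computed.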